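Student: In `C[C:5](=O)[NH:2]/[CH:1]=[CH:7]\N>>C[C:5](=O)[CH:1]1[CH:7](N)[NH:2]1`, which bonds change, how high is the barrier, and what do I allow for on a next step of this kind?

Tutor: Begin with the groups on the reacting atoms, as drawn. The reactant `C[C:5](=O)[NH:2]/[CH:1]=[CH:7]\N` is an open-chain amide. C5 is its carbonyl carbon and carries a methyl group and the carbonyl oxygen. N2 is the amide nitrogen, with one hydrogen, and it links C5 to C1. C1 is one end of the C1-C7 double bond and bears one hydrogen. C7, the other end, bears one hydrogen and an amino group, which stands cis to N2 across that double bond.

The bonds that change in this step: a carbon-carbon bond forms, a carbon-nitrogen bond forms, a carbon-nitrogen bond breaks and a carbon-carbon double bond becomes a single bond; the members of its class, steps that start from one molecule, drawn from two public data sets and recomputed here, share this pattern. The class takes in which changing bonds share an atom and leaves out all else in a structure; in size the members go up to 10 non-hydrogen atoms.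

Now put labels on those changes. N2-C5 breaks, and the acetyl group parts from the amide nitrogen. C5-C1 forms, which places that acetyl group on carbon. N2-C7 forms, and C1-C7 drops to a single bond. At the saddle point the reacting atoms form a ring of four atoms. The product `C[C:5](=O)[CH:1]1[NH:2][CH:7]1N` is an aziridine: its new ring of three atoms holds C1, C7 and N2, with the acetyl group on C1 and the amino group on C7.

The geometries come from B3LYP-D3(BJ)/def2-SVP; the barriers, electronic energies in the gas phase, count from the minimum at the reactant end of the path. Between B3LYP-D3(BJ)/def2-SVP and ωB97M-V/def2-TZVP this step's barrier moves by -2.7 kcal/mol: from 85.5 kcal/mol to 82.8 kcal/mol. Its class, 182 steps computed alike, has a median of -1.7 kcal/mol for that change, with eight of ten from -3.8 kcal/mol to +2.4 kcal/mol: this step lies inside that span. The class's median move, -1.7 kcal/mol, is smaller than the allowance, so it is the allowance that counts; the barrier at ωB97M-V/def2-TZVP of a next step computed alike is estimated by its barrier at B3LYP-D3(BJ)/def2-SVP with the class's median added, give or take 4.1 kcal/mol: the sum lay that near in eight of ten or more of the steps counted. This step's own barriers, 85.5 kcal/mol at B3LYP-D3(BJ)/def2-SVP and 82.8 kcal/mol at ωB97M-V/def2-TZVP, differ by 2.7 kcal/mol; once the median is added the distance is 1.0 kcal/mol (the sum: 83.8 kcal/mol): within the allowance. This step belongs to the 182 steps counted.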